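Three bonds concern us in `FC(F)(F)OC[C:8](COC(F)(F)F)=[O+:6][O-:9].C[OH:5]>>C[O:5][C:8](COC(F)(F)F)(COC(F)(F)F)[O:6][OH:9]`: C8-O5 and O9-H5 form, and O5-H5 breaks. As drawn, from left to right, this step is a gas-phase addition of the O-H bond of a single water or alcohol molecule across a carbonyl oxide. Partner A is `[O-:9][O+:6]=[C:8](COC(F)(F)F)COC(F)(F)F`, which bears O6, C8 and O9, and partner B is `C[OH:5]`, which bears O5 and H5.

Let us read the drawing slowly. C8 carries O6 and two methylene groups, and each methylene group bears a trifluoromethoxy group. O6 has the formal positive charge and O9 the formal negative one. In the product, C8-O6 drops to a single bond, and the chain C8, O6, O9 ends in a new hydroperoxide group. On partner B, O5 carries a methyl group and H5. We see O5 ending up on C8 and H5 ending up on O9. What we cannot read from the board is how these changes are arranged. Does the path pass through an intermediate, and what does the hydrogen do on its way across?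

Along the path the bonds change in one stage. For the hydrogen, along the path O9-H5 and O5-H5 change together. How long are the three bonds at the saddle point? The optimised structure has 2.01 Å for C8-O5 and 1.46 Å for O9-H5 and 1.07 Å for O5-H5 at the transition state. Against these stand C8-O5 measuring 1.40 Å and O9-H5 measuring 0.97 Å at the product end of the path, and O5-H5 measuring 0.98 Å at the reactant end of the path.

By bond order is meant the Wiberg bond order in the IAO basis, by charge the IAO charge, at B3LYP-D3(BJ)/def2-SVP. How far has each bond come? C8-O5 has made 34% of its change in bond order at the transition state. O9-H5 has made 23% of its change in bond order, and O5-H5 has made 22% of its change in bond order. Where on the way from reactant to product are we, then? This is an early transition state.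

Which partner hands electrons to which? At the saddle point, partner B has given up 0.08 e of charge at the transition state, and partner A has taken up 0.08 e of charge at the transition state. Turning to the frontier orbitals, the gap from the HOMO of partner A to the LUMO of partner B at B3LYP-D3(BJ)/def2-SVP, 8.6 eV, is larger than the gap from the HOMO of partner B to the LUMO of partner A at B3LYP-D3(BJ)/def2-SVP, 4.4 eV.

We come now to energies, and here barriers are counted from the complex of the two partners; unless something else is named they are given in electronic energy, in the gas phase, at ωB97M-V/def2-TZVP//B3LYP-D3(BJ)/def2-SVP. What does it cost to bend each partner into shape? The electronic distortion energy of partner B at B3LYP-D3(BJ)/def2-SVP in the gas phase, 6.1 kcal/mol, is smaller than that of partner A, 18.4 kcal/mol. Between the bent partners the calculation has an electronic interaction energy of -32.1 kcal/mol between the two distorted partners at the transition state at B3LYP-D3(BJ)/def2-SVP in the gas phase. How high is the climb, then? It comes out as a barrier in electronic energy above the complex of the two partners at ωB97M-V/def2-TZVP//B3LYP-D3(BJ)/def2-SVP in the gas phase that comes to 7.2 kcal/mol. And where does the step end? We arrive at a reaction energy of -36.9 kcal/mol in electronic energy between the minima at the two ends of the path at ωB97M-V/def2-TZVP//B3LYP-D3(BJ)/def2-SVP in the gas phase.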